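`C[C:8]#[CH:7].Brc1ccc([S:2][OH:9])cc1>>C[C:8](=[CH2:7])[S@@:2](c1ccc(Br)cc1)=[O:9]`

`C[C:8]#[CH:7].C1CCC([S:2][OH:9])C1>>C[C:8](=[CH2:7])[S@:2](C1CCCC1)=[O:9]`

The pair shown is made of two reactions of a single class: each time, from left to right as drawn, a syn addition of a sulfenic acid to an alkyne over five centres, giving the vinyl sulfoxide.

One group separates the two structures: the substituent on S2, a 4-bromophenyl ring in the 4-bromophenyl member and a cyclopentyl ring in the cyclopentyl member. On the left-hand side of each reaction stand two molecules. The alkyne is the same in both members: C7 is its terminal carbon and bears a hydrogen, C8 bears a methyl group, and a triple bond joins them. Its partner is the sulfenic acid, with the chain S2, O9, H9 and the varied group on S2. On the right-hand side of each stands one molecule, the vinyl sulfoxide. Going by the labels, C7-H9 forms and C8-S2 forms, while O9-H9 breaks. C7-C8 is a double bond on that side, with C7 as a methylene end, and the sulfur-oxygen bond is drawn double. The varied group sits directly on S2 on both sides, on an atom whose bonds change. In the cyclopentyl member, the ring carbon attached to S2 bears one hydrogen. In the 4-bromophenyl member, the bromine stands further off, on the ring carbon opposite the one attached to S2. On the right-hand side, S2 holds that group, O9 and C8.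

The reaction energies compared are electronic ones, for the gas phase; the four numbers rest on the structures optimised at B3LYP-D3(BJ)/def2-SVP; two reaction energies within 1.0 kcal/mol of each other are too close to call; otherwise the more negative one is named as the lower; both reaction energies are defined alike: the difference between the separate, relaxed molecules of the two sides, with the left-hand side subtracted.

Taken at M06-2X/def2-TZVP, the reaction energy is -25.8 kcal/mol in the 4-bromophenyl member's case and -28.2 kcal/mol in the cyclopentyl member's, so that the cyclopentyl member lies 2.4 kcal/mol lower.

The reaction energies at ωB97M-V/def2-TZVP are -29.3 kcal/mol (the 4-bromophenyl member) and -30.9 kcal/mol (the cyclopentyl member): a difference of 1.6 kcal/mol, and the cyclopentyl member lies lower.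

On paper, the cyclopentyl member's reaction forwards and the 4-bromophenyl member's backwards add up to an exchange, whose energy is the cyclopentyl member's reaction energy less the 4-bromophenyl member's.

From M06-2X/def2-TZVP to ωB97M-V/def2-TZVP, -3.5 kcal/mol is the shift of the 4-bromophenyl member's reaction energy and -2.7 kcal/mol that of the cyclopentyl member's; the difference was -2.4 kcal/mol and becomes -1.6 kcal/mol: a change of 0.8 kcal/mol.

Within the class (279 counted pairs from 200 reactions), the median sizes are 2.9 kcal/mol for the shift of a reaction energy and 0.2 kcal/mol for the change of a difference; in eight pairs out of ten the change stays at 0.7 kcal/mol or less; a lower member can be named at M06-2X/def2-TZVP in 184 pairs: at ωB97M-V/def2-TZVP the same member is lower in 170, the other in none, and the call is too close in 14; the pairs counted for the class include this pair.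

Looking ahead to the next pair of this class, take the difference as it stands at M06-2X/def2-TZVP and use that value at ωB97M-V/def2-TZVP: eight pairs out of ten stay within 0.7 kcal/mol; in 170 of the 184 ranked pairs the lower member stays the same; a difference changes by 0.2 kcal/mol in the median, a reaction energy on its own shifts by 2.9 kcal/mol: at least twice as much; agreement between the two settings is counted; the accuracy of either level is a separate matter.

This pair's own difference changes by 0.8 kcal/mol between the two settings, outside the rule's 0.7 kcal/mol; the cyclopentyl member stays the lower member, at M06-2X/def2-TZVP and at ωB97M-V/def2-TZVP.

How often such an estimate holds was counted on some computed cases of the class; for further cases it may hold less often.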